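If all I have are the structures of this step, how close can I come to its transition state and its barrier?

Good question, and the plainest way to answer it is to follow one case. Take a forecaster who stood where you stand now. It could see the structures, the bonds that change, the level, the medium and what was asked. The numbers of the calculation stayed hidden from it.

Here is the step that lay in front of it: `O=C1CC[N+:1](=[CH2:7])[N-:8]1.C1COC([C:5]#[CH:3])O1>>O=C1CC[N:1]2[CH2:7][CH:3]=[C:5](C3OCCO3)[N:8]12`. The step drawn here, read from left to right, is a 1,3-dipolar cycloaddition of an azomethine imine to an alkyne. Partner A is `[CH2:7]=[N+:1]1CCC(=O)[N-:8]1`, which bears N1, C7 and N8, and partner B is `[CH:3]#[C:5]C1OCCO1`, which bears C3 and C5.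

Read the drawing slowly, atom by atom. Partner A is a five-membered ring with two adjacent nitrogens and a carbonyl group. N1 bears the formal positive charge and a double bond to the methylene carbon C7. N8 bears the formal negative charge and is bonded to the carbonyl carbon. Partner B is a terminal alkyne. C3 carries the hydrogen, and C5 carries a saturated five-membered ring with two oxygens. Two bonds form, C7-C3 and N8-C5. C7-N1 drops to a single bond. C3-C5 goes from a triple bond to a double bond as drawn. The drawn product carries a new five-membered ring fused to the old one.

What could be reasoned from this alone? Start with the forming bonds. The forecaster reasoned that C7 was the electrophilic end of the dipole and that N8 was its nucleophilic end. It reasoned that the terminal carbon C3 was the more nucleophilic end of the alkyne. The forecaster expected C7-C3 to be the more advanced bond at the transition state. It thought that C5 would be less electron-rich than C3. N8-C5 was therefore expected to be noticeably longer.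

Then comes the look of the transition state as a whole. The forecaster reasoned that a strongly exothermic step would have no late transition state. It concluded that the transition state would be central.

Last comes the barrier. The forecaster reasoned that losing the delocalization of the dipole and bending the linear alkyne would cost energy. It concluded that these costs would make up the barrier above the complex of the two partners.

Turn now to the calculation, and take the energies first, since you asked about them. What follows is enthalpy at ωB97X-D/def2-TZVP on geometries from B3LYP-D3(BJ)/def2-SVP in the gas phase, with each barrier counted from the complex of the two partners, wherever nothing else is named. The step as a whole carries a -50.9 kcal/mol reaction energy at ωB97X-D/def2-TZVP//B3LYP-D3(BJ)/def2-SVP in the gas phase, in enthalpy, between the minima at the two ends of the path. The calculation finds a barrier of 16.0 kcal/mol at ωB97X-D/def2-TZVP//B3LYP-D3(BJ)/def2-SVP in the gas phase, in enthalpy, above the complex of the two partners. The blind forecast of 17.0 kcal/mol for the barrier in enthalpy above the complex of the two partners at ωB97X-D/def2-TZVP//B3LYP-D3(BJ)/def2-SVP in the gas phase proved 1.0 kcal/mol too high, which counts as a hit.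

Along the path the bonds change in one stage.

Now go through the geometry one bond at a time. The optimised structure has a C7-C3 distance of 2.16 Å at the transition state. The forecast of 2.22 Å for C7-C3 proved 0.06 Å too long, which counts as a hit. The other new bond shows an N8-C5 distance of 2.33 Å. The forecast of 2.50 Å for N8-C5 proved 0.17 Å too long. For comparison, the finished ring has a C7-C3 distance of 1.51 Å at the product end of the path and an N8-C5 distance of 1.39 Å.

The frontier orbitals of the two partners are worth a glance as well. For the separate molecules, the gap from the HOMO of partner B to the LUMO of partner A at B3LYP-D3(BJ)/def2-SVP, 5.6 eV, is smaller than the gap from the HOMO of partner A to the LUMO of partner B at B3LYP-D3(BJ)/def2-SVP, 6.8 eV.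

Distances tell you only part of the story, so look next at how much of each bond exists at the saddle point. The charges are IAO charges and the bond orders are of Wiberg's kind, in the IAO basis, at B3LYP-D3(BJ)/def2-SVP. For the new bonds, the bond order of C7-C3 at the transition state, 0.35, is larger than that of N8-C5, 0.24. The old multiple bonds stand at a C7-N1 bond order of 1.40 at the transition state and a C3-C5 bond order of 2.51. C7-C3 has covered 34% of the way to its product bond order, and N8-C5 has covered 22% of the way to its product bond order. On average the two forming bonds stand at 28% of their change in bond order. The blind forecast that the transition state would be central does not hold: this is an early transition state.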